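The bonds to be made and broken can be read off the drawn step `O=[S@@:2](C(F)(F)F)[O:6][CH2:3][CH:9]=[CH2:5]>>O=[S@:2](C(F)(F)F)([CH2:5][CH:9]=[CH2:3])=[O:6]`: C5-S2 forms and C3-O6 breaks. On the left, sulfur S2 carries the trifluoromethyl group, one doubly bonded oxygen and O6, and O6 is joined to the methylene end C3 of a chain of three carbons, C3, C9 and C5. The other end of that chain, C5, is the terminal alkene carbon, and on the right this carbon is bonded to S2. C5-C9 drops to a single bond, C9-C3 rises to a double bond, and O6-S2 rises to a double bond. O6 leaves carbon and stays on sulfur, and the same atoms stand on both sides.

The step drawn here, read from left to right, is a [2,3] rearrangement of an allyl sulfinate to an allyl sulfone.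

The saddle point of this step and the minima on both sides were optimised at B3LYP-D3(BJ)/def2-SVP in the gas phase, and at that saddle point the reacting atoms form a ring of five atoms. Every other level here is a single point on those structures. How high is the barrier at the geometry's own level? What do the other levels give for the same saddle point? What do they give for the energy between the two sides of the step? And how far does each barrier lie from the one at the geometry's own level?

Unless something else is named, an energy here is an electronic energy at B3LYP-D3(BJ)/def2-SVP in the gas phase, and a barrier is counted from the reactant at its lowest located minimum. To begin with the level of the optimisation, the saddle point has a barrier in electronic energy above the reactant at its lowest located minimum at B3LYP-D3(BJ)/def2-SVP in the gas phase that comes to 35.8 kcal/mol. One single point on the same structures returns a barrier in electronic energy above the reactant at its lowest located minimum at B3LYP-D3(BJ)/def2-TZVP//B3LYP-D3(BJ)/def2-SVP in the gas phase that comes to 28.0 kcal/mol. A second gives a barrier in electronic energy above the reactant at its lowest located minimum at M06-2X/6-311+G(d,p)//B3LYP-D3(BJ)/def2-SVP in the gas phase that comes to 41.2 kcal/mol. The third, which shares its functional with the second and its basis set with the first, gives a barrier in electronic energy above the reactant at its lowest located minimum at M06-2X/def2-TZVP//B3LYP-D3(BJ)/def2-SVP in the gas phase that comes to 37.6 kcal/mol. The fourth keeps that basis set under another functional and returns a barrier in electronic energy above the reactant at its lowest located minimum at PBE0-D3(BJ)/def2-TZVP//B3LYP-D3(BJ)/def2-SVP in the gas phase that comes to 29.9 kcal/mol.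

Now the reaction energies, taken through the levels in the same sequence. Which sign does each level give to the step? The geometry's own level assigns it a reaction energy of 4.9 kcal/mol in electronic energy between the separate, relaxed molecules of the two sides at B3LYP-D3(BJ)/def2-SVP in the gas phase. The first single point assigns it a reaction energy of -8.3 kcal/mol in electronic energy between the separate, relaxed molecules of the two sides at B3LYP-D3(BJ)/def2-TZVP//B3LYP-D3(BJ)/def2-SVP in the gas phase. The second brings a reaction energy of 3.7 kcal/mol in electronic energy between the separate, relaxed molecules of the two sides at M06-2X/6-311+G(d,p)//B3LYP-D3(BJ)/def2-SVP in the gas phase. The third brings a reaction energy of -6.2 kcal/mol in electronic energy between the separate, relaxed molecules of the two sides at M06-2X/def2-TZVP//B3LYP-D3(BJ)/def2-SVP in the gas phase. The fourth gives the step a reaction energy of -11.9 kcal/mol in electronic energy between the separate, relaxed molecules of the two sides at PBE0-D3(BJ)/def2-TZVP//B3LYP-D3(BJ)/def2-SVP in the gas phase.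

Back to the barrier, and to the difference that each single point makes to it, level by level. Beginning with the same sequence, set against B3LYP-D3(BJ)/def2-SVP, B3LYP-D3(BJ)/def2-TZVP//B3LYP-D3(BJ)/def2-SVP lowers the barrier, counted from the reactant at its lowest located minimum, by 7.8 kcal/mol, both in electronic energy in the gas phase. Next, set against B3LYP-D3(BJ)/def2-SVP, M06-2X/6-311+G(d,p)//B3LYP-D3(BJ)/def2-SVP raises the barrier, counted from the reactant at its lowest located minimum, by 5.4 kcal/mol, both in electronic energy in the gas phase. Then, set against B3LYP-D3(BJ)/def2-SVP, M06-2X/def2-TZVP//B3LYP-D3(BJ)/def2-SVP raises the barrier, counted from the reactant at its lowest located minimum, by 1.8 kcal/mol, both in electronic energy in the gas phase. Finally, set against B3LYP-D3(BJ)/def2-SVP, PBE0-D3(BJ)/def2-TZVP//B3LYP-D3(BJ)/def2-SVP lowers the barrier, counted from the reactant at its lowest located minimum, by 5.9 kcal/mol, both in electronic energy in the gas phase.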